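The forecaster could see the two drawn molecules, the list of bonds that change, and the shape of the approach: endo, s-cis, with the reacting atoms in a ring of six. It could see no length, no energy and no bond order. Here partner A is `C[C:4]1=[CH:8][CH:3]=[CH:5]C1`, which bears C3, C4, C5 and C8, and partner B is `O=C/[CH:1]=[CH:9]/Cl`, which bears C1 and C9. As drawn, partner A is a five-membered ring with two double bonds and a methyl group on C4. Partner B is a short chain with an aldehyde group next to C1 and a chlorine on C9. The product `C[C@]12C=C[C@H](C1)[C@@H](C=O)[C@@H]2Cl` is bicyclic.

What has to happen can be read from the drawings. C4-C9 forms and C5-C1 forms. C8-C3 rises to a double bond, while C4-C8, C3-C5 and C9-C1 each drop to a single bond.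

How high would the barrier be? The forecaster reasoned that the aldehyde group would pull electron density out of the alkene of the chain. It thought that the ring partner would supply density readily, so that the barrier should stay moderate. The chlorine was expected to push the barrier up somewhat, and the meeting of the methyl group and the chlorine at one forming bond should add a further penalty.

Which new bond would be the shorter one? The forecaster argued that the methyl group would feed density to C5 rather than to C4. It reasoned that the aldehyde group would make C9 the carbon most ready to accept density. The forecaster judged the pairing of this path to be electronically mismatched, since C5 would meet C1 and C4 would meet C9. It therefore expected C4-C9 to be the long contact and C5-C1 the short one.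

Where on the path would the saddle point lie? The forecaster pictured both new bonds as still long there, and it pictured the ring partner as hardly deformed. It thus expected a transition state close to the reactants.

Now the geometry. The optimised saddle point has a C4-C9 distance of 2.12 Å at the transition state. On this contact, the forecast of 2.38 Å for C4-C9 was 0.26 Å too long. At the other end of the six-atom ring the structure shows a C5-C1 distance of 2.35 Å. The forecast of 2.15 Å for C5-C1 was 0.20 Å too short. The path ends with a C4-C9 distance of 1.57 Å at the product end of the path and a C5-C1 distance of 1.58 Å.

How far have the bonds come? A word on terms: by bond order is meant the Wiberg bond order in the IAO basis, by charge the IAO charge, at B3LYP-D3(BJ)/def2-SVP. For the one new bond, C4-C9 stands at 46% of its change in bond order at the transition state, and for the other, C5-C1 stands at 31% of its change in bond order. Over both, the two forming bonds have made 39% of their change in bond order on average. As to the place of the saddle point, the blind forecast that the transition state would be early holds: this is an early transition state.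

What passes between the two molecules? In the calculation partner A has given up 0.20 e of charge at the transition state, and partner B has taken up 0.20 e of charge at the transition state.

What remains is the energy. The convention is this: unless something else is named, an energy here is an electronic energy at ωB97M-V/def2-TZVP on geometries from B3LYP-D3(BJ)/def2-SVP in the gas phase, and a barrier is counted from the separated molecules. The whole step comes with a reaction energy of -30.4 kcal/mol in electronic energy between the separate, relaxed molecules of the two sides at ωB97M-V/def2-TZVP//B3LYP-D3(BJ)/def2-SVP in the gas phase. On the geometry level itself, the 19.0 kcal/mol of electronic energy to distort partner A, the 15.0 kcal/mol of electronic energy to distort partner B and the electronic interaction energy of -26.8 kcal/mol between them add up to the barrier of 7.2 kcal/mol in electronic energy above the separated molecules at B3LYP-D3(BJ)/def2-SVP in the gas phase. The climb to the saddle point is a barrier in electronic energy above the separated molecules at ωB97M-V/def2-TZVP//B3LYP-D3(BJ)/def2-SVP in the gas phase that comes to 13.8 kcal/mol. Against that value, the blind forecast of 16.5 kcal/mol for the barrier in electronic energy above the separated molecules at ωB97M-V/def2-TZVP//B3LYP-D3(BJ)/def2-SVP in the gas phase was 2.7 kcal/mol too high.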